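`[C-:2]#[O+:8].[H]/N=[C:3](\C(N)N)[NH2:6]`

C2-C3, C2-N6 and C3-N6 are the bonds to be made and broken in `[C-:2]#[O+:8].[H]/N=[C:3](\C(N)N)[NH2:6]>>[H]/N=[C:3](\C(N)N)[C:2](=[O:8])[NH2:6]`. This step is classed by the bonds that change in it: a carbon-carbon bond forms, a carbon-nitrogen bond forms, a carbon-nitrogen bond breaks and a carbon-oxygen triple bond becomes a double bond; the other members are steps that start from two molecules, taken from a public data set and computed anew, that share this pattern. In the steps of one class the same bonds change and the same ones share an atom; the members have at most 10 non-hydrogen atoms. One molecule is carbon monoxide: C2 is its carbon, with the formal negative charge, and O8 its oxygen, with the formal positive charge, and neither atom bears anything else. The other molecule is an amidine. Its C3 bears three groups: N6 as an amino group with two hydrogens, an imine nitrogen with one hydrogen, and an unlabelled carbon. That unlabelled carbon bears two amino groups and one hydrogen. C3 itself carries no hydrogen, and N6 has C3 as its only non-hydrogen neighbour. C2-C3 forms, C2-N6 forms, and C3-N6 breaks, all between these three atoms. At the saddle point three of the four labelled atoms form a ring, and the fourth lies outside it. New in the product is a primary amide group on C3: C2 bears O8 as a carbonyl oxygen, N6 as an amino group with its two hydrogens, and C3, and neither C2 nor O8 has a formal charge now. C3 bears C2 where it bore N6. Gas phase, electronic energies, barriers from the separated molecules; the geometries come from B3LYP-D3(BJ)/def2-SVP. The barrier of this step: 70.2 kcal/mol at B3LYP-D3(BJ)/def2-SVP; 77.5 kcal/mol at ωB97M-V/def2-TZVP; the move, +7.3 kcal/mol. Among the 68 steps of its class computed alike the median move is +8.7 kcal/mol; between +6.4 kcal/mol and +11.5 kcal/mol lie eight of ten: this step lies inside that span. For a next step computed alike expect the barrier at ωB97M-V/def2-TZVP within 2.8 kcal/mol of its barrier at B3LYP-D3(BJ)/def2-SVP plus the class's median: of the steps counted, eight of ten or more bear that out. On this step itself the barrier at B3LYP-D3(BJ)/def2-SVP lies 7.3 kcal/mol from the one at ωB97M-V/def2-TZVP; the median added brings it to 78.9 kcal/mol, 1.4 kcal/mol away: within the allowance. The 68 steps counted include this step.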